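The difluoromethyl member: `C[C:5](C)([CH2:3]C(F)F)[N+:1](C)(C)[O-:2]>>C[C:5](C)=[CH:3]C(F)F.C[N:1](C)[OH:2]`

The cyanomethyl member: `C[C:5](C)([CH2:3]CC#N)[N+:1](C)(C)[O-:2]>>C[C:5](C)=[CH:3]CC#N.C[N:1](C)[OH:2]`

Read from left to right, both reactions drawn here are of one class: each is a Cope elimination.

One group on C3 is all that separates the two reactants: the difluoromethyl member carries a difluoromethyl group there, and the cyanomethyl member carries a cyanomethyl group. In the difluoromethyl member, both fluorines stand on the carbon attached to C3; in the cyanomethyl member, the cyano group stands on that carbon. The rest of the drawing is common to both. Each reactant is an amine oxide: N1 bears a formal plus charge, two methyl groups, O2 with a formal minus charge, and C5. C5 bears two methyl groups and C3. C3 bears H3, a second hydrogen and the varied group. In both reactions, one bond forms and two break: H3-O2 forms, H3-C3 breaks and C5-N1 breaks. C3-C5 rises to a double bond. The varied group sits directly on C3, an atom that gives up its bond to H3. Each reaction gives two products: dimethylhydroxylamine, uncharged, with the former H3 on O2, and an alkene with two methyl groups on C5 and the varied group still on C3.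

One set of geometries, from B3LYP-D3(BJ)/def2-SVP, serves both kinds of energy, and the harmonic frequencies come from there too; either member's barrier starts from the reactant at its lowest located minimum; gaps of 1.0 kcal/mol or less are left uncalled; all barriers here come from one level, B3LYP-D3(BJ)/def2-SVP, in the gas phase; for the free energies every molecule counts as an ideal gas at 1 atm and 298.15 K.

The barriers in electronic energy are 13.7 kcal/mol for the difluoromethyl member and 15.5 kcal/mol for the cyanomethyl member; between the two lies a gap of 1.8 kcal/mol, the difluoromethyl member being the lower.

In free energy the calculation gives 9.9 kcal/mol for the difluoromethyl member and 11.7 kcal/mol for the cyanomethyl member; the difluoromethyl member's is the lower by 1.8 kcal/mol.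

With the change of the kind of energy the difluoromethyl member's barrier moves by -3.8 kcal/mol and the cyanomethyl member's by -3.8 kcal/mol: taken as the cyanomethyl member's barrier less the difluoromethyl member's, the gap is +1.8 kcal/mol before the change and after, the same to the tenth.

Across 65 counted pairs of 82 reactions in this class, the median size of a barrier's move is 4.5 kcal/mol, that of a gap's move 0.9 kcal/mol; 1.5 kcal/mol or less is the move of eight gaps in ten; 57 of the pairs have a gap that is called in electronic energy: in free energy the order is kept in 46 of these, turned round in none and too close to call in 11; the class's count takes in this pair too.

With a further pair of the class in view, carry the gap over from electronic energy to free energy unchanged and allow 1.5 kcal/mol, which covers eight cases of ten; a single barrier is another matter: its median move, 4.5 kcal/mol, is at least twice the gap's, 0.9 kcal/mol; what is counted is what the change of the kind of energy does to a pair's gap, not the error of the harmonic treatment.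

This pair's own move of the gap, 0.0 kcal/mol, lies within the 1.5 kcal/mol that covers eight cases of ten; the pair's order holds: the difluoromethyl member has the lower barrier in electronic energy and in free energy.

How often such an estimate holds was counted on some computed cases of the class; for further cases it may hold less often.

Outside that comparison, on the same geometries, the more reliable ωB97M-V/def2-TZVP gives electronic barriers of 22.7 kcal/mol for the difluoromethyl member and 25.7 kcal/mol for the cyanomethyl member.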